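`C[C:7](C)=[N+:3](C1CC1)[B-:8](F)(F)[CH2:6][CH:2]=[CH2:9]>>C[C:7](C)([CH2:9][CH:2]=[CH2:6])[N:3](C1CC1)[B:8](F)F` is the cyclopropyl member, `C[C:7](C)=[N+:3](C(F)F)[B-:8](F)(F)[CH2:6][CH:2]=[CH2:9]>>C[C:7](C)([CH2:9][CH:2]=[CH2:6])[N:3](C(F)F)[B:8](F)F` the difluoromethyl member. Taken from left to right as drawn, each of the two reactions is a transfer of the allyl group from boron to the imine carbon within the adduct of an allylborane with an imine, over a ring of six, giving an aminoborane.

Same in both members: the labelled atoms and the bonds that change between them. On the left-hand side, each member is one molecule with N3 bonded to B8, a formal plus charge on N3 and a formal minus charge on B8. N3 is double-bonded to C7, which carries two methyl groups. B8 carries two fluorines and the allyl chain, attached through C6, with the double bond at C2-C9.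

On the right-hand side, each member is again one molecule, now with no formal charges. It has a new bond, C9-C7, and has lost C6-B8. C2-C6 rises to a double bond, and C9-C2 drops to a single bond. N3-C7 also drops to a single bond. C7 now carries N3, C9 and its two methyl groups, and the chain ends in a methylene end at C6.

The one changed group is on N3: a cyclopropyl ring in the cyclopropyl member, a difluoromethyl group in the difluoromethyl member. It is on N3 on both sides, so it sits directly on an atom whose bond to C7 changes, next to C7 and B8, and further off from C2, C6 and C9.

The reaction energies compared are electronic ones, for the gas phase; a reaction energy is, for both members, the difference between the reactant and the product, each at its lowest located minimum, left-hand side subtracted from right-hand side; the structures of reactants and products were optimised once, at B3LYP-D3(BJ)/def2-SVP, and both levels use them; which member has the lower, that is the more negative, reaction energy is said only for differences above 1.0 kcal/mol.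

The reaction energies at B3LYP/def2-SVP are -14.6 kcal/mol (the cyclopropyl member) and -19.8 kcal/mol (the difluoromethyl member), so that the difluoromethyl member lies 5.2 kcal/mol lower.

For the reaction energy at B3LYP-D3(BJ)/def2-SVP the calculation returns -15.5 kcal/mol for the cyclopropyl member and -21.3 kcal/mol for the difluoromethyl member; the two differ by 5.8 kcal/mol, with the difluoromethyl member the lower.

Run the difluoromethyl member's reaction forwards and the cyclopropyl member's backwards, on paper: the energy of that exchange is the difluoromethyl member's reaction energy less the cyclopropyl member's.

Putting B3LYP-D3(BJ)/def2-SVP in place of B3LYP/def2-SVP shifts the cyclopropyl member's reaction energy by -0.9 kcal/mol and the difluoromethyl member's by -1.5 kcal/mol; the difference reads -5.2 kcal/mol at B3LYP/def2-SVP and -5.8 kcal/mol at B3LYP-D3(BJ)/def2-SVP and so changes by 0.6 kcal/mol.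

In this class, where 182 pairs of 134 reactions are counted, the median sizes are 0.6 kcal/mol for the shift of a reaction energy and 0.6 kcal/mol for the change of a difference; in eight pairs out of ten the change stays at 1.5 kcal/mol or less; for the 123 pairs that can be ranked at B3LYP/def2-SVP, the ranking at B3LYP-D3(BJ)/def2-SVP is the same in 85, reversed in 3 and too close to call in 35; this pair was itself counted for the class.

For a pair of the class that was not counted, the difference at B3LYP/def2-SVP serves as the estimate at B3LYP-D3(BJ)/def2-SVP, to within 1.5 kcal/mol eight times out of ten; the ranking is kept in 85 of 123 ranked pairs; here the difference is no steadier than a single reaction energy, whose median shift is 0.6 kcal/mol against 0.6 kcal/mol; agreement between the two settings is counted; the accuracy of either level is a separate matter.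

The rule, applied to this pair, misses by 0.6 kcal/mol, within the 1.5 kcal/mol allowed; the ranking is the same both times: the difluoromethyl member lies lower at B3LYP/def2-SVP and at B3LYP-D3(BJ)/def2-SVP.

How often such an estimate holds was counted on some computed cases of the class; for further cases it may hold less often.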